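At the reactant end of the path every bond stands as drawn, and I start by reading the drawing. The starting material is `C[CH:3](C)[S:7][S@@:4](C)=[O:6]`. C3 carries two methyl groups and H3, and its fourth bond goes to S7. S7 is joined to S4, and S4 carries a methyl group and O6, drawn with a double bond. The step as drawn is `C[CH:3](C)[S:7][S@@:4](C)=[O:6]>>C[C:3](C)=[S:7].C[S:4][OH:6]`.

The step drawn here, read from left to right, is a syn elimination of a thiosulfinate over five centres, giving a thiocarbonyl compound and a sulfenic acid.

Now count what has to happen. One bond forms: H3-O6. Two bonds break: H3-C3 and S7-S4. The drawing also asks for changes on bonds that stay: C3-S7 rises to a double bond, and S4-O6 drops to a single bond. H3 has to move from C3 to O6, and the link between S7 and S4 has to go, so one molecule becomes two. The reacting atoms H3, C3, S7, S4 and O6 form a ring of five atoms at the transition state.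

To read the path, energies are given in electronic energy at B3LYP-D3(BJ)/def2-SVP in the gas phase, unless something else is named, and a barrier is counted from the minimum at the reactant end of the path, and bond orders are Wiberg bond orders in the IAO basis.

Take H3 with its two partners C3 and O6, and the link S7-S4, at a point on the climb: 23% into the stretch of the path in which the bonds change, the electronic energy at B3LYP-D3(BJ)/def2-SVP in the gas phase stands at 7.0 kcal/mol above the minimum at the reactant end of the path; H3-O6 is 1.67 Å long (bond order 0.12), H3-C3 is 1.12 Å long (0.80), S7-S4 is 2.45 Å long (0.63).

Where does the transition state lie? The transition state comes at 51% of the stretch of the path in which the bonds change. The path runs in one stage.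

How high is that top of the path, the number a chemist wants for planning? The climb comes out as a barrier of 16.2 kcal/mol in electronic energy above the minimum at the reactant end of the path at B3LYP-D3(BJ)/def2-SVP in the gas phase. Right beside it belongs a barrier of 28.3 kcal/mol in electronic energy above the minimum at the reactant end of the path at ωB97M-V/def2-TZVP//B3LYP-D3(BJ)/def2-SVP in the gas phase.

How far have H3-O6, H3-C3 and S7-S4 come at the transition state? The three forming and breaking bonds have made 51% of their change in bond order at the transition state, on average: by that measure (under 40% early, over 60% late) it is central; where it lies on the way, in per cent of the stretch, is another measure.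

How do the forming and the breaking bond at H3 compare there? H3-O6 and H3-C3 are about equally far along at the transition state.

And do H3-O6 and S7-S4 change together or one after the other? Along the path H3-O6 and S7-S4 change together.

Back to H3, O6 and the pair S7 and S4: 100% into the stretch of the path in which the bonds change, the electronic energy at B3LYP-D3(BJ)/def2-SVP in the gas phase stands at 5.1 kcal/mol above the minimum at the reactant end of the path; H3-O6 is 0.98 Å long (bond order 0.81), H3-C3 is 2.00 Å long (0.05), S7-S4 is 2.99 Å long (0.10).

The point at 100% of that stretch is not the path's end: its energy stands 5.4 kcal/mol above the minimum at the product end of the path. Over the whole step the calculation finds a reaction energy in electronic energy between the minima at the two ends of the path at B3LYP-D3(BJ)/def2-SVP in the gas phase that comes to -0.3 kcal/mol. A basis as small as def2-SVP describes oxidised sulfur poorly. B3LYP-D3(BJ)/def2-SVP puts this step's reaction energy too low: on the same geometries ωB97M-V/def2-TZVP gives +8.9 kcal/mol. In electronic energy the step is therefore uphill, not downhill.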